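What can be claimed before a single energy is known? Only what the drawing shows, and the drawing comes first. Take the methoxy member as its reaction is written: `N#Cc1cccc([C:8]#[N+:4][O-:6])c1.CO[C:9]#[CH:5]>>CO[c:9]1[c:8](-c2cccc(C#N)c2)[n:4][o:6][cH:5]1`. All five members start from the same molecule, `N#Cc1cccc([C:8]#[N+:4][O-:6])c1`. In it C8 carries a benzene ring with a cyano group, C8 is triple-bonded to N4, and N4 is bonded to O6, with a positive formal charge on N4 and a negative one on O6. The other molecule has a carbon-carbon triple bond between C9 and C5. C5 bears a hydrogen in every member, and C9 bears the group that varies. Nothing else differs from member to member.

What do the members share in the step itself? Two bonds form, C8-C9 and O6-C5. The atoms C8, N4, O6, C5 and C9 make a ring of five atoms at the transition state. The drawn product holds that ring, with the benzene ring on C8 and the varied group on the neighbouring C9.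

What differs, and how close to the reacting atoms does it sit? The molecule `N#Cc1cccc([C:8]#[N+:4][O-:6])c1` meets `[CH:5]#[C:9]OC` in the methoxy member, `[CH:5]#[C:9]COC` in the methoxymethyl member, `[CH:5]#[C:9]C1CC1` in the cyclopropyl member, `[CH:5]#[C:9]C` in the methyl member and `[CH:5]#[C:9]OCC` in the ethoxy member. The atom bound to C9 sorts them into two sets. The methoxy and ethoxy groups put an oxygen directly on C9. The methoxymethyl, cyclopropyl and methyl groups put a carbon there. In that second set the methoxymethyl group holds an oxygen one saturated carbon away from C9, the cyclopropyl group joins C9 through a carbon of a three-membered ring, and the methyl group is a single carbon. Every difference thus sits directly on an atom of the new C8-C9 bond.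

What would one expect from these structures alone? The forecaster reasoned that C8 would be the electrophilic end of the dipole and O6 the nucleophilic end. It reasoned that this path should then need a C9 that stays electron rich or a C5 that stays electron poor. The forecaster argued that a donor on C9 would push electron density onto C5 and mismatch both new bonds. The forecaster assumed that a larger group on C9 would add to the cost. The forecaster judged that the methoxymethyl member would have the lowest barrier because its saturated carbon would pass on almost no donation. The small methyl group should come next as a weak donor. The forecaster expected that the cyclopropyl member would stand above methyl because its ring would donate more and take up more room. The forecaster reasoned that the methoxy and ethoxy groups would be strong donors directly on C9 and would give the two highest barriers. Ethoxy should stand above methoxy because it would donate slightly more and take up slightly more room.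

That is a claim about a sequence, and a sequence needs a common measure. Before any barrier can be compared, the measure must be fixed: unless something else is named, barriers are counted from the separated molecules and given in electronic energy, in the gas phase, at ωB97M-V/def2-TZVP//B3LYP-D3(BJ)/def2-SVP. The blind forecast that the barriers would rise in the order the methoxymethyl member, the methyl member, the cyclopropyl member, the methoxy member and the ethoxy member does not hold: in rising order of the barrier in electronic energy above the separated molecules at ωB97M-V/def2-TZVP//B3LYP-D3(BJ)/def2-SVP in the gas phase: the methoxymethyl member, 13.5 kcal/mol; the ethoxy member, 15.0 kcal/mol, and the cyclopropyl member, 15.1 kcal/mol, and the methoxy member, 15.1 kcal/mol, about the same; the methyl member, 16.7 kcal/mol. The five members cover a range of 3.2 kcal/mol between the lowest and the highest value of the barrier in electronic energy above the separated molecules at ωB97M-V/def2-TZVP//B3LYP-D3(BJ)/def2-SVP in the gas phase in the series.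

A sceptic now wants one quantity at a time, each held against these barriers. Does the reaction energy go along with the barrier here? In rising order of the reaction energy in electronic energy between the separate, relaxed molecules of the two sides at ωB97M-V/def2-TZVP//B3LYP-D3(BJ)/def2-SVP in the gas phase: the ethoxy member, -89.4 kcal/mol, and the methoxy member, -89.3 kcal/mol, about the same; the methoxymethyl member, -86.9 kcal/mol; the cyclopropyl member, -84.4 kcal/mol; the methyl member, -83.0 kcal/mol. Among the five members, in five of the seven pairs that differ in both, the lower barrier in electronic energy above the separated molecules at ωB97M-V/def2-TZVP//B3LYP-D3(BJ)/def2-SVP in the gas phase goes with the lower reaction energy between the separate, relaxed molecules of the two sides, in the other two with the higher: the two do not go one way together. Next comes the geometry at the transition state.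

And the O6-C5 distance? In rising order of the length of O6-C5 at the transition state: the methoxymethyl member, 2.25 Å, and the cyclopropyl member, 2.27 Å, and the methyl member, 2.27 Å, about the same; the ethoxy member, 2.33 Å, and the methoxy member, 2.33 Å, about the same. Among the five members, in two of the four pairs that differ in both, the lower barrier in electronic energy above the separated molecules at ωB97M-V/def2-TZVP//B3LYP-D3(BJ)/def2-SVP in the gas phase goes with the shorter O6-C5 distance at the transition state, in the other two with the longer: the two do not go one way together; in three further pairs the barrier differs though that distance does not. The other new bond still has to be measured. Where does C8-C9 stand in each member? The optimised structures have a C8-C9 distance of 2.25 Å at the transition state of the methoxy member, a C8-C9 distance of 2.26 Å at the transition state of the methoxymethyl member and a C8-C9 distance of 2.26 Å at the transition state of the cyclopropyl member. Beside these stand a C8-C9 distance of 2.25 Å at the transition state of the methyl member and a C8-C9 distance of 2.24 Å at the transition state of the ethoxy member.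

A length is one measure of a forming bond, and a bond order is another. By bond order is meant the Wiberg bond order in the IAO basis, at B3LYP-D3(BJ)/def2-SVP. How far have the forming bonds come at the saddle point? The transition state is early in all five members. On average the two forming bonds stand at 20% of their change in bond order at the transition state of the methoxy member, and on average the two forming bonds stand at 20% of their change in bond order at the transition state of the ethoxy member.

One question remains: how evenly do the two forming bonds change in each member? At the transition state of the methyl member, C8-C9 and O6-C5 are about equally far along, with a synchronicity of 0.93 at the transition state of the methyl member. At the transition state of the methoxymethyl member, C8-C9 and O6-C5 are about equally far along, with a synchronicity of 0.94 at the transition state of the methoxymethyl member. At the transition state of the cyclopropyl member, C8-C9 and O6-C5 are about equally far along, with a synchronicity of 0.94 at the transition state of the cyclopropyl member. The two members with oxygen on C9 come to a synchronicity of 0.91 at the transition state of the methoxy member and a synchronicity of 0.91 at the transition state of the ethoxy member.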